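Notes for later, structures only at this stage. The step as drawn: `CC[C:7](=[O:5])[CH:1]=[C:9]=[O:8].CO[C:10]#[CH:2]>>CC[c:7]1[o:5][cH:2][c:10](OC)[c:9](=[O:8])[cH:1]1`.

Start with what sits on and next to the reacting atoms. In `CC[C:7](=[O:5])[CH:1]=[C:9]=[O:8]` an ethyl group is bonded to C7, and C7 carries O5 as a carbonyl oxygen. C7 is also bonded to C1, which bears one hydrogen. C1 is in turn double-bonded to C9, the ketene carbon, which is double-bonded to O8 and bears no substituent. In `CO[C:10]#[CH:2]` the two alkyne carbons differ: C10 bears a methoxy group through its oxygen, while C2 is the terminal carbon and bears one hydrogen. So the ethyl group is on the carbon next to O5, the methoxy group is directly on C10, and C1 and C2 each have a hydrogen.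

The step drawn here, read from left to right, is a [4+2] cycloaddition of an alpha-oxoketene with an alkyne to a 4H-pyran-4-one.

Now the bookkeeping, atom by atom. Two bonds form between the two molecules: O5-C2 and C9-C10. So O5 attaches to the terminal alkyne carbon, the one with the hydrogen, and C9 attaches to the alkyne carbon with the methoxy group. No bond breaks as drawn. The rest is change of order along the chain of atoms. O5-C7 drops to a single bond, and O5 becomes the ring oxygen. C7-C1 rises to a double bond. C1-C9 drops to a single bond. C2-C10 drops to a double bond. O8 stays on C9, drawn as a carbonyl oxygen in both structures.

The product `CC[c:7]1[cH:1][c:9](=[O:8])[c:10](OC)[cH:2][o:5]1` has a six-membered ring of one oxygen and five carbons. Going round it: O5, C2, C10, C9, C1, C7, and back to O5. Four ring atoms, O5, C7, C1 and C9, come from the alpha-oxoketene, and two, C2 and C10, come from the alkyne. Substituents in the product: the ethyl group on C7, the methoxy group on C10, O8 on C9, and one hydrogen each on C1 and C2. The ring oxygen therefore has C7 and C2 as its neighbours, and the carbon bearing O8 has C10 and C1 as its neighbours.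

How far a bond has come means the share that it has made of its change in Wiberg bond order between the path's two ends; energies are electronic, at B3LYP-D3(BJ)/def2-SVP, in the gas phase, counted from the complex of the two partners. The step has a barrier of 22.9 kcal/mol and a reaction energy of -61.0 kcal/mol. The saddle point has O5-C2 at 2.18 Å (bond order 0.20) and C9-C10 at 2.16 Å (bond order 0.28). 23%: so far, on the mean, the two forming bonds have come at the saddle point; over 286 steps of the class, computed alike, the median is 24%, and the middle eight tenths run from 15% to 27%: this step lies inside that span. Up to a reaction energy of -58.4 kcal/mol, their median, these steps make up the more downhill half, with saddle points at a median of 23%; the other half at 25%: in this class the bonds have come less far at the saddle points of the more downhill steps; this step is of the more downhill half. Taken class by class, 159 classes computed alike: the classes' saddle points lie at a median of 26% in the third with the most downhill median reaction energies (-108.0 kcal/mol to -34.6 kcal/mol), 39% in the middle third, 51% in the third at the uphill end (-9.5 kcal/mol to +38.3 kcal/mol); this step's class, at -58.4 kcal/mol, belongs to the first third; for related steps textbooks know this direction, the more downhill the earlier the saddle point, as the Hammond postulate. In 0 of every 100 steps of this step's class the bond that stands in O5-C2's place is further along at the saddle point than the one in C9-C10's, in 66 the other way round; in 34 the two are level or no call can be made; for this step no call can be made. Within 9 points of the median of this step's class: there lie eight of ten or more of its steps, and so much a next step of the class has to allow for; less far the more downhill that next step is.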